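The forecaster could see two drawn molecules, the product, and the list of bonds that change. It could see no energy, no length and no bond order from any calculation.

What do the drawings say? The reaction is `[O:5]=[CH2:1].CC(C)/[C:3](C)=[O+:7]/[O-:4]>>CC(C)[C@@:3]1(C)[O:5][CH2:1][O:4][O:7]1`, and partner A is `[CH2:1]=[O:5]`, which bears C1 and O5, and partner B is `C/[C:3](=[O+:7]\[O-:4])C(C)C`, which bears C3, O4 and O7. In partner B the carbon C3 carries a methyl group and an isopropyl group and is doubly bonded to O7, which is drawn with a positive formal charge. The end oxygen O4 is drawn with a negative one. C3-O5 forms and O4-C1 forms, so a ring with three oxygen atoms closes in the product `CC(C)[C@@:3]1(C)[O:5][CH2:1][O:4][O:7]1`. The double bonds C3-O7 and O5-C1 each drop to a single bond.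

How would the two new bonds look at the saddle point? The forecaster reasoned that the negatively charged O4 would attack the open carbon C1 strongly. It thought that O5 would be only a weak nucleophile. The forecaster argued that the two alkyl groups on C3 would make that carbon slower to accept O5, and that they would steady its positive character. From this one would expect O4-C1 to be the shorter contact and C3-O5 the distinctly longer one.

Where on the path would the saddle point lie? The forecaster reasoned that the reaction should release much energy, since two sigma bonds would replace a weak pi system and the dipole should itself be high in energy. It expected an early transition state for that reason.

How high would the barrier be? The forecaster thought that the alkyl groups would add some cost. It expected a small barrier that would still be positive.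

Now to the optimised saddle point, where the reacting atoms form a ring of five atoms. For the bond from the end oxygen of partner B to the carbon of partner A, the geometry has an O4-C1 distance of 2.03 Å at the transition state. On this contact, the forecast of 2.05 Å for O4-C1 was 0.02 Å too long, which counts as a hit.

The other contact joins the substituted carbon to the oxygen of partner A. The same structure shows a C3-O5 distance of 2.29 Å. The forecast of 2.45 Å for C3-O5 was 0.16 Å too long.

How far have the bonds come? A word on definitions is needed: charges are IAO charges and bond orders are Wiberg bond orders in the IAO basis, at B3LYP-D3(BJ)/def2-SVP. By that measure O4-C1 stands at 25% of its change in bond order at the transition state, and C3-O5 stands at 13% of its change in bond order. The calculation adds that on average the two forming bonds stand at 19% of their change in bond order. As to the position on the path, the blind forecast that the transition state would be early holds: the transition state is early.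

What does it cost to reach this geometry? For the energies, what follows is electronic energy at ωB97M-V/def2-TZVP on geometries from B3LYP-D3(BJ)/def2-SVP in the gas phase wherever nothing else is named, with each barrier counted from the separated molecules. Splitting the barrier into parts, the calculation finds that the 3.9 kcal/mol of electronic energy to distort partner A, the 7.4 kcal/mol of electronic energy to distort partner B and the electronic interaction energy of -23.5 kcal/mol between them add up to the barrier of -12.2 kcal/mol in electronic energy above the separated molecules at B3LYP-D3(BJ)/def2-SVP in the gas phase.

What does the whole step release? The two sides are separated by a reaction energy in electronic energy between the separate, relaxed molecules of the two sides at ωB97M-V/def2-TZVP//B3LYP-D3(BJ)/def2-SVP in the gas phase that comes to -53.8 kcal/mol.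

What remains is the height of the saddle point itself. The computed value is a barrier in electronic energy above the separated molecules at ωB97M-V/def2-TZVP//B3LYP-D3(BJ)/def2-SVP in the gas phase that comes to -9.2 kcal/mol. The blind forecast of 4.0 kcal/mol for the barrier in electronic energy above the separated molecules at ωB97M-V/def2-TZVP//B3LYP-D3(BJ)/def2-SVP in the gas phase was 13.2 kcal/mol too high.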